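How far off was the forecast for this step, made from the structures alone, and in which direction?

Let us take it slowly, beginning with what the forecaster could see and what it could not. It saw the drawn structures, the bonds that change, the level, the medium and the question asked, and it saw no number of the calculation. The step in front of it was `COC[NH2+:3][BH3-:8].c1coc(C[CH:7]=[O:5])n1>>COC[NH:3][BH2:8].c1coc(C[CH2:7][OH:5])n1`.

The step drawn here, read from left to right, is a transfer of two hydrogens from an amine borane to a carbonyl group.

Partner A is `[BH3-:8][NH2+:3]COC`, which bears B8, N3, H3 and H8, and partner B is `[O:5]=[CH:7]Cc1ncco1`, which bears O5 and C7. In partner A, B8 carries H8 and two further hydrogens, and N3 carries H3, one further hydrogen and the methoxymethyl group. As drawn, N3 bears the formal plus charge and B8 the formal minus charge. In partner B, C7 and O5 make up the aldehyde group, and C7 has a methylene neighbour. That methylene leads to a five-membered oxazole ring. Reading the two sides of the drawing, H3 moves from N3 to O5 and H8 moves from B8 to C7. So H3-O5 and H8-C7 form, H3-N3 and B8-H8 break, and C7-O5 drops to a single bond.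

Now the forecaster's reasoning. The forecaster reasoned that the ether oxygen would pull electron density away from N3 and make H3-N3 somewhat more acidic. It thought that the oxazole ring would make C7 a somewhat better acceptor than in a plain alkyl aldehyde. The forecaster argued that bringing two separate molecules together would cost entropy. That cost should stack on an intrinsic electronic barrier to give the barrier in free energy. B8-H8 should be stretched at the transition state and still unbroken. The forming H8-C7 should still be long there. The transition state itself should sit roughly midway along the path with both hydrogens in flight.

Now to the calculation. The path has a single stage, and the saddle point on it has a single imaginary frequency of 500i cm-1.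

The hydrogen that leaves boron is a good place to start. The optimised structures have B8-H8 measuring 1.23 Å at the reactant end of the path and B8-H8 measuring 1.41 Å at the transition state. The forecast of 1.35 Å for B8-H8 was 0.06 Å too short, which counts as a hit.

Next comes the carbon that receives this hydrogen. The new bond comes to H8-C7 measuring 1.10 Å at the product end of the path, and the saddle point has H8-C7 measuring 1.32 Å at the transition state. The forecast of 1.50 Å for H8-C7 was 0.18 Å too long.

The second hydrogen makes its own journey. Its bond to nitrogen shows H3-N3 measuring 1.02 Å at the reactant end of the path and H3-N3 measuring 1.14 Å at the transition state. Its bond to oxygen shows H3-O5 measuring 1.39 Å and H3-O5 measuring 0.97 Å at the product end of the path.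

How far has each bond come? By bond order is meant the Wiberg bond order in the IAO basis, by charge the IAO charge, at B3LYP-D3(BJ)/def2-SVP. The two bonds on H8 show a B8-H8 bond order of 0.44 at the transition state and an H8-C7 bond order of 0.49. The two bonds on H3 show an H3-N3 bond order of 0.61 and an H3-O5 bond order of 0.28. The carbonyl group and the boron-nitrogen link carry a C7-O5 bond order of 1.35 and a B8-N3 bond order of 0.92. B8-H8 has made 54% of its change in bond order, and H8-C7 has made 52% of its change in bond order. H3-O5 has made 32% of its change in bond order, and H3-N3 has made 31% of its change in bond order. On average the four forming and breaking bonds stand at 42% of their change in bond order, with a synchronicity of 0.83 at the transition state. The blind forecast that the transition state would be central holds: this is a central transition state.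

What happens to the charge? Partner A has given up 0.31 e of charge at the transition state, and partner B has taken up 0.31 e of charge at the transition state. On the boron side the calculation has B8 with a charge of -0.36 e at the reactant end of the path and B8 with a charge of -0.14 e at the transition state. The moving hydrogen goes with H8 with a charge of -0.07 e at the reactant end of the path and H8 with a charge of 0.05 e at the transition state. At the carbonyl group, the carbon has C7 with a charge of 0.29 e at the reactant end of the path and C7 with a charge of 0.16 e at the transition state. Its oxygen has O5 with a charge of -0.39 e at the reactant end of the path and O5 with a charge of -0.57 e at the transition state. Of the two frontier pairings, the gap from the HOMO of partner B to the LUMO of partner A at B3LYP-D3(BJ)/def2-SVP, 7.2 eV, is larger than the gap from the HOMO of partner A to the LUMO of partner B at B3LYP-D3(BJ)/def2-SVP, 6.4 eV.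

Now to the energies. Here the level is ωB97M-V/def2-TZVP//B3LYP-D3(BJ)/def2-SVP in the gas phase, energies are told in free energy (low modes after Grimme, 1 M) and a barrier is measured from the separated molecules, save where something else is named. Each partner pays for its shape at the saddle point, and the electronic distortion energy of partner A at B3LYP-D3(BJ)/def2-SVP in the gas phase, 23.3 kcal/mol, is larger than that of partner B, 19.4 kcal/mol. Against that stands an electronic interaction energy of -49.4 kcal/mol between the two distorted partners at the transition state at B3LYP-D3(BJ)/def2-SVP in the gas phase. For the step as a whole, the energy balance is a reaction energy of -24.7 kcal/mol between the separate, relaxed molecules of the two sides, in free energy (low modes after Grimme, 1 M) at ωB97M-V/def2-TZVP//B3LYP-D3(BJ)/def2-SVP in the gas phase.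

How high is the climb? One set of structures, the saddle point and the minima on both sides as optimised at B3LYP-D3(BJ)/def2-SVP, gives a barrier in free energy (low modes after Grimme, 1 M) above the separated molecules in the gas phase of 5.8 kcal/mol at B3LYP-D3(BJ)/def2-SVP, 16.7 kcal/mol at B3LYP/6-31G(d), 11.7 kcal/mol at ωB97X-D/6-311+G(d,p), 13.0 kcal/mol at ωB97X-D/def2-TZVP and 14.2 kcal/mol at ωB97M-V/def2-TZVP. The blind forecast of 26.0 kcal/mol for the barrier in free energy (low modes after Grimme, 1 M) above the separated molecules at ωB97M-V/def2-TZVP//B3LYP-D3(BJ)/def2-SVP in the gas phase was 11.8 kcal/mol too high.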